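`[H]/N=[C:4](\N)[C:8](=C)[N:3](C)/[CH:6]=N\[H]`

Three bonds change as drawn: C4-C6 forms, while C8-C4 breaks and N3-C6 breaks. The reactant is `[H]/N=[C:4](\N)[C:8](=C)[N:3](C)/[CH:6]=N\[H]`. In it N3 carries a methyl group and is bonded to both C8 and C6. C8 is a vinylic carbon with a terminal methylene group, and it holds the amidine carbon C4. C6 is a formimidoyl carbon bearing one hydrogen. So the amidine carbon leaves C8 and binds C6, and C6 in turn leaves N3. The products are `C=[C:8]=[N:3]C` and `[H]/N=[C:4](N)/[CH:6]=N\[H]`. The N3-C8 bond, single in the reactant, rises to a double bond in the first of them. The reacting atoms C4, C8, N3 and C6 form a ring of four atoms at the saddle point. How far apart are the atoms there, and which of the three bonds has changed by the greatest share?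

The energies are electronic energies at B3LYP-D3/TZVP in the gas phase, each side as the set optimised it, each molecule on its own: the energies and the saddle point come from the RGD1 data set, which assigned the saddle point to this reaction with a trained classifier and reports no path followed from it at a DFT level. Ours are the bond orders (Wiberg, IAO basis) and the IAO charges, at B3LYP-D3(BJ)/def2-SVP on the set's geometries.

The optimised saddle point has lengths of 1.97 Å for C4-C6 and 2.18 Å for C8-C4 and 1.49 Å for N3-C6 at the transition state. The bond orders give each bond's share of its change: C8-C4 has made 74% of its change in bond order, and C4-C6 has made 44% of its change in bond order. For the second breaking bond, N3-C6 has made 20% of its change in bond order. Comparing the two breaking bonds, at the transition state, C8-C4 is further along than N3-C6. What about the bond between N3 and C8? The calculation finds a bond order of 1.65 for N3-C8 at the transition state. Where does that place the saddle point between the two sides? By the bond orders, on average the three forming and breaking bonds stand at 46% of their change in bond order, and the saddle point is central.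

How high is the climb for this four-membered exchange? The computed answer is a 98.4 kcal/mol barrier above the reactant. The comparison of the two sides comes out as a 29.7 kcal/mol reaction energy. For the back reaction there is a reverse barrier of 68.7 kcal/mol above the separate products.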